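Let us put the bicyclic lactone on the board and read it from left to right: `COC(=O)[C:5]1=[CH:7][C@@H:9]2[C@@H](c3cccs3)C[C@H:4]1[O:8][C:2]2=O>>COC(=O)[C:5]1=[CH:4]C[C@H](c2cccs2)[CH:9]=[CH:7]1.O=[C:2]=[O:8]`. C5 carries the methyl ester group and is doubly bonded to C7. C4 is a bridgehead, bonded to C5 and to the ring oxygen O8. C9 is the other bridgehead, bonded to C7 and to the lactone carbonyl carbon C2, and the carbon next to C9 bears the thienyl group. C4 and C9 are joined through C5 and C7 on one side, through O8 and C2 on another, and through the methylene carbon and the thienyl-bearing carbon on a third.

Now we compare the two sides of the arrow. Two bonds break: C9-C2 and C4-O8. C2 leaves with O8 and its carbonyl oxygen as carbon dioxide, and O8-C2 rises to a double bond. C7-C5 drops to a single bond. C9-C7 rises to a double bond, and C5-C4 rises to a double bond. The ester group stays on C5, and the thienyl group stays on its carbon. The ring that remains holds six carbons and two double bonds.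

As drawn, from left to right, this step is a retro-Diels-Alder loss of carbon dioxide from the bicyclic adduct of a 2-pyrone and an alkene.

We now walk along the path with our eyes on the two breaking bonds. The bond orders are of Wiberg's kind, in the IAO basis. Barriers are counted from the minimum at the reactant end of the path; unless something else is named they are given in electronic energy, in the gas phase, at B3LYP-D3(BJ)/def2-SVP.

We begin with C9-C2 and C4-O8. 2% into the stretch of the path in which the bonds change, the electronic energy at B3LYP-D3(BJ)/def2-SVP in the gas phase stands at 8.1 kcal/mol above the minimum at the reactant end of the path; C9-C2 is 1.54 Å long (bond order 0.91), C4-O8 is 1.61 Å long (0.82).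

Do C9-C2 and C4-O8 change together or one after the other? Along the path C4-O8 changes before C9-C2.

Where on the way does the transition state lie? The transition state lies at 52% of the stretch of the path in which the bonds change.

And which of the two bonds has come further at that saddle point? At the transition state, C4-O8 is further along than C9-C2.

How high is the climb? The calculation gives a 31.7 kcal/mol barrier in electronic energy above the minimum at the reactant end of the path at B3LYP-D3(BJ)/def2-SVP in the gas phase, and beside it stands a 38.1 kcal/mol barrier in electronic energy above the minimum at the reactant end of the path at ωB97M-V/def2-TZVP//B3LYP-D3(BJ)/def2-SVP in the gas phase.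

We go back to the lengths of C9-C2 and C4-O8 at the top of the profile. 50% into the stretch of the path in which the bonds change, the electronic energy at B3LYP-D3(BJ)/def2-SVP in the gas phase stands at 31.7 kcal/mol above the minimum at the reactant end of the path; C9-C2 is 1.80 Å long (bond order 0.58), C4-O8 is 2.14 Å long (0.30).

At 50% of that stretch the path is not yet at its end: the energy there lies 40.9 kcal/mol above the minimum at the product end of the path. For the whole step, the path has a reaction energy of -9.2 kcal/mol in electronic energy between the minima at the two ends of the path at B3LYP-D3(BJ)/def2-SVP in the gas phase.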